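A hydroperoxy group and a hydroxyl group stand on neighbouring carbons in the reaction as drawn, `C[C@@:5](O)([O:9]O)[CH2:7][OH:4]>>C[C:5](O)([OH:4])[CH2:7][O:9]O`. The steps classed with this one are steps that start from one molecule, taken from two public data sets and computed anew; they share one pattern of bonds with it: two carbon-oxygen bonds form and two carbon-oxygen bonds break. In the steps of one class the same bonds change and the same ones share an atom; the members have at most 9 non-hydrogen atoms. The reactant, `C[C@:5](O)([CH2:7][OH:4])[O:9]O`, is built on a chain of three carbons, and every atom in it is neutral as drawn. The central carbon, C5, is a stereocentre; it bears a methyl group, a hydroxyl group, the hydroperoxy group and the methylene carbon C7. The hydroperoxy group is attached through O9, which carries a further oxygen with its hydrogen. C7 bears two hydrogens and the hydroxyl group of O4. Four bonds change, all of them to these two oxygens: C5-O9 breaks and C7-O4 breaks, C5-O4 forms and C7-O9 forms. The reacting atoms C5, O4, C7 and O9 form a ring of four atoms at the saddle point. The product, `C[C:5](O)([OH:4])[CH2:7][O:9]O`, has O4 on C5 and O9 on C7: C5 now bears two hydroxyl groups and is a stereocentre no longer, and C7 bears the hydroperoxy group. On geometries from B3LYP-D3(BJ)/def2-SVP throughout: electronic energies in the gas phase, with barriers from the minimum at the reactant end of the path. +2.7 kcal/mol: by so much this step's barrier moves from B3LYP-D3(BJ)/def2-SVP, 76.4 kcal/mol, to ωB97M-V/def2-TZVP, 79.1 kcal/mol. The class's own record, 127 steps computed alike: a median move of +3.4 kcal/mol, eight of ten from +0.9 kcal/mol to +5.3 kcal/mol: this step lies inside that span. What carries over to a next step computed alike is the barrier at B3LYP-D3(BJ)/def2-SVP plus the class's median, with an allowance of 2.5 kcal/mol, as an estimate of the barrier at ωB97M-V/def2-TZVP: in the class itself that held for eight of ten or more of the steps. With nothing added this step's barriers at B3LYP-D3(BJ)/def2-SVP and at ωB97M-V/def2-TZVP lie 2.7 kcal/mol apart; the class's median added gives a sum of 79.8 kcal/mol, 0.7 kcal/mol away: within the allowance. This step belongs to the 127 steps counted.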